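How far along are the two bonds at the moving hydrogen when this step crosses its saddle point, and what does the crossing cost?

Here is the step as drawn: `C[N+:10](=[CH2:7])[CH-:4]/[CH:6]=[C:3](/c1ccc(Cl)cc1)[CH3:1]>>C[N:10]([CH3:7])/[CH:4]=[CH:6]\[C:3](c1ccc(Cl)cc1)=[CH2:1]`. The step drawn here, read from left to right, is a [1,6] shift of hydrogen from a methyl group, cis to the dipole on the far carbon of the vinyl group, to the methylene end of a vinyl azomethine ylide, giving an N-methyl-1-aminodiene.

Reading the left side: N10 carries a methyl group and the formal positive charge, and it is double-bonded to C7, the methylene end. C4, also bonded to N10, carries the formal negative charge and is joined to C6. C6 is double-bonded to C3, and C3 holds the chlorophenyl group and the methyl carbon C1, which holds H1.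

One hydrogen moves: H1-C1 breaks and H1-C7 forms. Around that, the drawn skeleton reshuffles. C1-C3 rises to a double bond and C6-C4 rises to a double bond, while C3-C6 drops to a single bond and N10-C7 drops to a single bond. On the right side, the formal charges are gone.

Open points, then. How far has each of the two bonds to H1 come at the saddle point? Do the four skeleton bonds keep pace? Does H1 pick up or shed charge on its way across? How high is the saddle, and where does the step end?

For what comes next, by bond order is meant the Wiberg bond order in the IAO basis, by charge the IAO charge, at B3LYP-D3(BJ)/def2-SVP. The saddle point carries a single imaginary frequency of 902i cm-1, and the optimised structure has 1.51 Å for H1-C7 and 1.28 Å for H1-C1 at the transition state. For the progress of each bond, H1-C7 has made 33% of its change in bond order, and H1-C1 has made 35% of its change in bond order. At the transition state, H1-C1 and H1-C7 are about equally far along. The saddle point is early.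

On the skeleton, the same structure has a C1-C3 bond order of 1.25 at the transition state and a C6-C4 bond order of 1.45. The other pair shows a C3-C6 bond order of 1.38 and an N10-C7 bond order of 1.23.

As for the hydrogen in transit, the calculation puts 0.13 e on H1 at the reactant end of the path and 0.14 e on H1 at the transition state. The path has a single stage.

Now the energies. Unless the sentence names something else, read every energy as enthalpy at ωB97M-V/def2-TZVP on geometries from B3LYP-D3(BJ)/def2-SVP in the gas phase and every barrier as measured from the reactant at its lowest located minimum. The climb to the saddle point comes out as a barrier that comes to 4.7 kcal/mol above the reactant at its lowest located minimum, in enthalpy at ωB97M-V/def2-TZVP//B3LYP-D3(BJ)/def2-SVP in the gas phase. The step closes with a -23.6 kcal/mol reaction energy between the reactant and the product, each at its lowest located minimum, in enthalpy at ωB97M-V/def2-TZVP//B3LYP-D3(BJ)/def2-SVP in the gas phase.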